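Start with the drawing: `Clc1cccc(C[C:1]#[CH:4])c1.C[BH:6]C>>C[B:6](C)/[CH:4]=[CH:1]/Cc1cccc(Cl)c1`. C4 is the end carbon of the alkyne and carries a hydrogen of its own. C1 carries a methylene group, and that group leads to a benzene ring with a chlorine on it. B6 carries two methyl groups and H6, and those are all its neighbours. The step drawn here, read from left to right, is a hydroboration of an alkyne by a free monomeric borane, boron and hydrogen adding to one side over four centres. Partner A is `[CH:4]#[C:1]Cc1cccc(Cl)c1`, which bears C1 and C4, and partner B is `C[BH:6]C`, which bears H6 and B6.

Now count the changes. Two bonds form, C4-B6 and C1-H6, and one breaks, B6-H6. The triple bond C4-C1 is drawn as a double bond in the product. That leaves several things to settle. Of the two new bonds, which one moves sooner? How far has each bond come at the top of the path? Which partner gives electrons, and what does it cost to bend each one into shape?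

The optimised transition state, with a single imaginary frequency of 317i cm-1, has C4-B6 at 1.77 Å and C1-H6 at 1.87 Å and B6-H6 at 1.25 Å at the transition state. For comparison, the path opens with B6-H6 at 1.21 Å at the reactant end of the path and closes with C4-B6 at 1.56 Å at the product end of the path and C1-H6 at 1.10 Å.

To judge progress we need a yardstick: the charges are IAO charges and the bond orders are of Wiberg's kind, in the IAO basis, at B3LYP-D3(BJ)/def2-SVP. C4-B6 stands at 50% of its change in bond order at the transition state. Next to that, C1-H6 stands at 12% of its change in bond order, and B6-H6 stands at 20% of its change in bond order. On average the three forming and breaking bonds stand at 27% of their change in bond order, and this is an early transition state. The path runs in one stage, and along the path C4-B6 changes before C1-H6.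

Turning to the flow of electrons, start with the orbitals: the gap from the HOMO of partner B to the LUMO of partner A at B3LYP-D3(BJ)/def2-SVP, 7.7 eV, is larger than the gap from the HOMO of partner A to the LUMO of partner B at B3LYP-D3(BJ)/def2-SVP, 6.0 eV. The charges on the two molecules give the direction: partner A has given up 0.24 e of charge at the transition state, and partner B has taken up 0.24 e of charge at the transition state. At boron itself, the calculation has B6 with a charge of 0.21 e at the reactant end of the path and B6 with a charge of 0.02 e at the transition state.

Next comes the cost of getting the two molecules into position, and with it the energies. The setting, unless another is named: enthalpy, ωB97M-V/def2-TZVP//B3LYP-D3(BJ)/def2-SVP, the gas phase, with a barrier measured from the separated molecules. For the bending, the electronic distortion energy of partner B at B3LYP-D3(BJ)/def2-SVP in the gas phase, 19.6 kcal/mol, is larger than that of partner A, 7.2 kcal/mol. Once bent, the two partners meet with an electronic interaction energy of -27.0 kcal/mol between the two distorted partners at the transition state at B3LYP-D3(BJ)/def2-SVP in the gas phase.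

How high is the climb for the chemist? The calculation gives a barrier that comes to 2.4 kcal/mol above the separated molecules, in enthalpy at ωB97M-V/def2-TZVP//B3LYP-D3(BJ)/def2-SVP in the gas phase. And where does the step end? The vinyl borane product stands at a reaction energy that comes to -47.1 kcal/mol between the separate, relaxed molecules of the two sides, in enthalpy at ωB97M-V/def2-TZVP//B3LYP-D3(BJ)/def2-SVP in the gas phase.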